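The forecaster thought first of a fragmentation in which a methyl group is handed from one carbon to another. I want to see how it got from there to its guesses, so I lay out the structures myself.

The reactant is `N[C:1](O)([CH:5]=O)[CH2:6][CH3:7]`. C1 carries an amino group, a hydroxyl group, the formyl carbon C5 and the methylene carbon C6. C6 carries the methyl carbon C7. The products are `N[C:1](O)=[CH2:6]` and `O=[CH:5][CH3:7]`. I compare the drawings. C1-C5 breaks. C6-C7 breaks. C7-C5 forms. C1-C6 rises to a double bond. The four reacting carbons make a ring of four atoms at the saddle point. That much I can read off the drawings.

Now the forecaster's reasoning on the barrier. The forecaster reasoned that a methyl group shifting between two carbons in a ring this small gets no orbital help. It reasoned that a carbon cannot bridge two centres the way a hydrogen can. The forecaster argued that the amino and hydroxyl groups on C1 would help only when the double bond is almost there. It thought the bond between the methylene and the methyl carbon to be neither polarised nor activated, so its breaking should be costly. The forecaster concluded that the barrier should be that of a difficult alkyl migration.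

Next its reasoning on the geometry. The forecaster pictured the methyl carbon suspended between its old partner and its new one. It expected the new bond to the formyl carbon to be stretched well beyond a normal single bond. The bond from C1 to the formyl carbon should, in the forecaster's view, be stretched to much the same extent. The forecaster assumed that making and breaking would run nearly in parallel, so the transition state should be central.

I turn to the calculation, geometry before energy. For the three forming and breaking bonds the calculation gives 1.91 Å for C7-C5 and 1.68 Å for C1-C5 and 2.24 Å for C6-C7 at the transition state. I set two of them side by side: C6-C7 at the transition state, 2.24 Å, is longer than C1-C5, 1.68 Å.

I also want the bond orders. A word on what they mean: the bond orders are of Wiberg's kind, in the IAO basis and the charges are IAO charges, at B3LYP-D3(BJ)/def2-SVP on the data set's geometries. The calculation gives C7-C5 with a bond order of 0.55 at the transition state, C1-C5 with a bond order of 0.67 and C6-C7 with a bond order of 0.32. The fourth bond of the ring comes out as C1-C6 with a bond order of 1.13. On how far each has come: C7-C5 stands at 53% of its change in bond order, and C1-C5 stands at 29% of its change in bond order. For the methyl's old bond, C6-C7 stands at 69% of its change in bond order. Bond by bond, making and breaking run less in parallel than the forecaster assumed, with C6-C7 ahead of the new bond and C1-C5 behind it. Over the ring, on average the three forming and breaking bonds stand at 50% of their change in bond order.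

Now I need energies, and a convention for them: the level is B3LYP-D3/TZVP in the gas phase and the energies are given in electronic energy, unless something else is named; a barrier is counted from the reactant as the data set optimised it on its own. The RGD1 data set reports no path followed from this saddle point at a DFT level; it assigned the saddle point to this reaction with a trained classifier; the energies, at B3LYP-D3/TZVP, are the set's own, and the bond orders and charges are ours, at B3LYP-D3(BJ)/def2-SVP on the set's geometries. The calculation gives a barrier in electronic energy at B3LYP-D3/TZVP in the gas phase (above the reactant as the data set optimised it on its own) that comes to 86.5 kcal/mol. For the two sides it gives a 17.9 kcal/mol reaction energy in electronic energy at B3LYP-D3/TZVP in the gas phase (between the molecules of the two sides, each as the data set optimised it on its own). For the way back it gives a 68.6 kcal/mol reverse barrier in electronic energy at B3LYP-D3/TZVP in the gas phase (above the separate products, each as the data set optimised it on its own).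

I go through the verdicts one at a time. On the barrier: the blind forecast of 85.0 kcal/mol for the barrier in electronic energy at B3LYP-D3/TZVP in the gas phase (above the reactant as the data set optimised it on its own) was 1.5 kcal/mol too low, which counts as a hit. On the new bond: the blind forecast of 2.15 Å for C7-C5 at the transition state was 0.24 Å too long. On the bond from C1 to the formyl carbon: the forecast of 2.05 Å for C1-C5 was 0.37 Å too long. On the place of the transition state: the blind forecast that the transition state would be central holds: this is a central transition state.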